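The acetyl member: `CC(=O)[C:3]1=[CH:1]CCCC1.FC(F)(F)[C:10](=[O:5])[O:8][OH:6]>>CC(=O)[C@:3]12CCCC[C@H:1]1[O:6]2.FC(F)(F)[C:10]([OH:5])=[O:8]`

The cyano member: `N#C[C:3]1=[CH:1]CCCC1.FC(F)(F)[C:10](=[O:5])[O:8][OH:6]>>N#C[C@:3]12CCCC[C@H:1]1[O:6]2.FC(F)(F)[C:10]([OH:5])=[O:8]`

Taken from left to right as drawn, the one reaction is an epoxidation of an alkene by a peracid (the Prilezhaev reaction) and so is the other.

Same in both members: the peracid on the left-hand side, the carboxylic acid on the right-hand side, and the six-membered carbon ring of the alkene partner. In the peracid, C10 bears O5 as its carbonyl oxygen and O8 as the link to O6, and H6 sits on O6. The alkene partner has its double bond between C3 and C1, inside the ring. The right-hand side holds an epoxide, a ring of three atoms fused to the six-membered ring. O6 is the epoxide oxygen. In the carboxylic acid, O5 is the hydroxyl oxygen and O8 the carbonyl oxygen.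

New on the right-hand side, for both members: C3-O6, C1-O6 and H6-O5. Gone: O6-H6 and O6-O8. C3-C1 drops to a single bond, O8-C10 rises to a double bond, and C10-O5 drops to a single bond.

The one change from member to member is the group on C3: an acetyl group in the acetyl member, bonded through its carbonyl carbon, and a cyano group in the cyano member, bonded through its carbon. On both sides that group stands directly on an atom whose bonds change, and next to C1, which bears a hydrogen. On the left-hand side C3 is an alkene carbon. On the right-hand side C3 is an epoxide carbon bonded to O6.

The structures of reactants and products were optimised once, in the gas phase, and both media use them; lower means more negative or less positive, and a lower member is named only where the two differ by more than 1.0 kcal/mol; for both members the reaction energy is taken between the separate, relaxed molecules of the two sides, right-hand side less left-hand side; the level B3LYP-D3(BJ)/def2-SVP and electronic energy are common to the four reaction energies.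

Taken in the gas phase, the reaction energy is -51.8 kcal/mol in the acetyl member's case and -47.9 kcal/mol in the cyano member's; the two differ by 3.9 kcal/mol, with the acetyl member the lower.

In a conductor-like polarizable continuum model of toluene, -53.4 kcal/mol is computed as the reaction energy of the acetyl member, -49.4 kcal/mol as that of the cyano member, so that the acetyl member lies 4.0 kcal/mol lower.

The difference, the cyano member's reaction energy less the acetyl member's, is what a formal exchange would cost or give: the cyano member's reaction forwards together with the acetyl member's backwards.

The shifts from the gas phase to the conductor-like model of toluene are -1.6 kcal/mol (the acetyl member) and -1.5 kcal/mol (the cyano member); with its sign, the difference is +3.9 kcal/mol before and +4.0 kcal/mol after the change, 0.1 kcal/mol apart.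

For 570 pairs from 412 reactions of the class, by size, reaction energies shift by 1.5 kcal/mol in the median and differences change by 0.2 kcal/mol; eight in ten differences change by no more than 0.5 kcal/mol; of 314 pairs with a lower member in the gas phase, that member is still the lower in the conductor-like model of toluene in 302, the other one in none, and the call is too close in 12; that count includes this pair.

Given a further pair from this class, no correction is applied: the difference in the gas phase is taken over in the conductor-like model of toluene, and eight times out of ten that misses by 0.5 kcal/mol or less; the lower member stays the lower in 302 of 314 pairs that can be ranked; one reaction energy alone shifts by 1.5 kcal/mol in the median, at least double the 0.2 kcal/mol of a difference; what is measured is the change of medium, not the error of the continuum model.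

In this pair the difference changes by 0.1 kcal/mol, within the rule's 0.5 kcal/mol; the ranking is the same both times: the acetyl member lies lower in the gas phase and in the conductor-like model of toluene.

How often such an estimate holds was counted on some computed cases of the class; for further cases it may hold less often.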